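`C[S:5]C1CC1.N#Cc1cccc([C:8](=[O:3])[O:2][OH:7])c1`

Start with what the drawing tells you. S5 carries two carbon groups, a methyl group and a cyclopropyl ring. In the other molecule O7 carries H7 and is joined to O2. O2 sits on C8, and C8 also holds O3 as its carbonyl oxygen. The benzene ring on C8 bears a cyano group. Here is the step: `C[S:5]C1CC1.N#Cc1cccc([C:8](=[O:3])[O:2][OH:7])c1>>C[S@:5](C1CC1)=[O:7].N#Cc1cccc([C:8]([OH:3])=[O:2])c1`. As drawn, from left to right, this step is an oxidation of a sulfide or thiophene at sulfur by a peracid. Compare the two sides and you can read off the bonds: S5-O7 forms, H7-O3 forms, O7-H7 breaks and O7-O2 breaks. So O7 passes from the peracid to sulfur, and H7 passes from O7 to O3.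

What should you expect from the structures alone? The forecaster pictured the sulfur lone pair attacking O7 along the weak oxygen-oxygen bond. It reasoned that H7 would stay on O7 until that bond had largely gone. The forecaster concluded that S5-O7 would change before H7-O3. The forecaster expected one continuous stage with a single transition state and no intermediate. The forecaster argued that a strongly exothermic step should reach its transition state early. It reasoned that the cyano group would make the peracid a better oxidant and that the barrier would be lowered somewhat. The forecaster thought the cyclopropyl group would leave sulfur reasonably nucleophilic.

Now to the calculation. Energies are given in electronic energy at B3LYP-D3(BJ)/def2-SVP in the gas phase, unless something else is named, and a barrier is counted from the complex of the two partners. Bond orders are Wiberg bond orders in the IAO basis and charges are IAO charges. Look at S5-O7 and O7-O2 along the path. 25% into the stretch of the path in which the bonds change, the electronic energy at B3LYP-D3(BJ)/def2-SVP in the gas phase stands at 9.7 kcal/mol above the complex of the two partners; S5-O7 is 2.28 Å long (bond order 0.36), H7-O3 is 1.76 Å long (0.10), O7-H7 is 0.99 Å long (0.75), O7-O2 is 1.73 Å long (0.60).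

Where does the transition state lie? The transition state lies at 26% of the stretch of the path in which the bonds change. The blind forecast that the transition state would be early holds: judged by how far the bond changes have come, the transition state is early.

How high is the climb to it? The calculation gives a barrier in electronic energy above the complex of the two partners at B3LYP-D3(BJ)/def2-SVP in the gas phase that comes to 9.6 kcal/mol. Beside that stands a barrier in electronic energy above the complex of the two partners at ωB97M-V/def2-TZVP//B3LYP-D3(BJ)/def2-SVP in the gas phase that comes to 16.7 kcal/mol. The blind forecast of 11.0 kcal/mol for the barrier in electronic energy above the complex of the two partners at B3LYP-D3(BJ)/def2-SVP in the gas phase came out 1.4 kcal/mol too high, which counts as a hit.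

Do the bonds change together or one after the other? The blind forecast that S5-O7 would change before H7-O3 along the path holds: along the path S5-O7 changes before H7-O3. Put as positions on the path, S5-O7 reaches half of its change at 44% of the stretch of the path in which the bonds change. On the hydrogen side, H7-O3 reaches half of its change at 91% of that stretch. What about the two bonds to H7? Along the path H7-O3 and O7-H7 change together. As for the shape of the whole path, the blind forecast that the path would run in one stage holds: along the path the bonds change in one stage.

Next, look at H7 between O7 and O3. 75% into the stretch of the path in which the bonds change, the electronic energy at B3LYP-D3(BJ)/def2-SVP in the gas phase stands at 5.0 kcal/mol below the complex of the two partners; S5-O7 is 1.72 Å long (bond order 0.91), H7-O3 is 1.63 Å long (0.21), O7-H7 is 1.06 Å long (0.64), O7-O2 is 2.23 Å long (0.08). At 75% of that stretch the path is not yet at its end: the energy there lies 40.8 kcal/mol above the minimum at the product end of the path. Overall the step has a reaction energy in electronic energy between the minima at the two ends of the path at B3LYP-D3(BJ)/def2-SVP in the gas phase that comes to -45.8 kcal/mol. A basis as small as def2-SVP describes oxidised sulfur poorly. B3LYP-D3(BJ)/def2-SVP puts this step's reaction energy too high: on the same geometries ωB97M-V/def2-TZVP gives -55.9 kcal/mol.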